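Exam question: in `CO[C:8]1=[CH:2][C:5](=O)[C@H:9]1Cl>>CO/[C:8]([CH:2]=[C:5]=O)=[CH:9]\Cl`, which bonds between the labelled atoms have to be made and broken, and what sits at each of those atoms? The step drawn here, read from left to right, is an electrocyclic ring opening of a cyclobutenone to a vinylketene. Answer: C5-C9 breaks, and it is the one bond of the step that breaks. No new pair of atoms becomes bonded; what is made is extra order on bonds that already exist. C8-C9 rises to a double bond, C5-C2 rises to a double bond, and C2-C8 drops to a single bond.

The structures show where these four bonds lie. The reactant `CO[C:8]1=[CH:2][C:5](=O)[C@H:9]1Cl` contains a four-membered ring of carbon atoms, running C8, C2, C5, C9 and back to C8, and all four changing bonds are bonds of this ring. C8 bears the methoxy group and is double-bonded to C2, which bears one hydrogen. C5 is the carbonyl carbon, with its oxygen outside the ring. C9 bears one hydrogen and the chlorine atom and is a stereocentre as drawn. The bond that breaks therefore joins the carbonyl carbon to the carbon that bears chlorine. C5-C9 and C2-C8 share no atom, and the two remaining ring bonds, C5-C2 and C8-C9, are the ones that gain order. Every group stays on the carbon that carries it in the ring.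

The product `CO/[C:8]([CH:2]=[C:5]=O)=[CH:9]\Cl` is an open chain. C5 now has double bonds to both C2 and its oxygen, which makes up the ketene end, and C8 and C9 now share a double bond, with the methoxy group on C8 and the chlorine atom on C9.

B3LYP-D3(BJ)/def2-SVP, gas phase, for energies, geometries and harmonic frequencies alike; in this class one molecule passes through the saddle point, and both barriers count from the reactant at its lowest located minimum. Added here is the change in zero-point energy, the energy that a molecule's vibrations keep even at absolute zero. A correction of -1.7 kcal/mol leads from 22.1 kcal/mol in electronic energy to 20.4 kcal/mol with zero-point energy. Over 606 counted reactions of the class: a median of -1.7 kcal/mol, -1.9 kcal/mol to -1.5 kcal/mol for four in five. What to try on a further reaction of the class: take off 1.7 kcal/mol, allow a margin of 0.2 kcal/mol; at least four cases in five stayed inside that. 22.1 kcal/mol less 1.7 kcal/mol leaves 20.4 kcal/mol; computed: 20.4 kcal/mol; the gap, 0.0 kcal/mol, lies inside the margin.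

How often such an estimate holds was counted on some computed cases of the class; for further cases it may hold less often.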